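A: The bonds that change in `C[C@H:7]1[CH:6]=[C:2](c2ccccc2F)[O:4]1>>C/[CH:7]=[CH:6]/[C:2](c1ccccc1F)=[O:4]` are O4-C7, O4-C2, C6-C7 and C2-C6. O4-C7 breaks, and no bond forms between atoms that start out unbonded.

B: Then what else is there to do? Read the left side for me.

A: It holds a ring of four atoms: O4, C2, C6 and C7. The ring's double bond joins C2 and C6, and O4 bridges C2 and C7. C2 carries the fluorophenyl group, with the fluorine on the ring carbon next to the one bound to C2. C6 carries a hydrogen. C7 carries a hydrogen and the methyl group, and it is a stereocentre as drawn.

B: And the right side?

A: An open chain. O4-C2 rises to a double bond, which makes O4 a carbonyl oxygen. C2-C6 drops to a single bond. C6-C7 rises to a double bond, with the methyl group and the carbonyl group trans across it, and C7 is no longer a stereocentre.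

B: So the ring's one break reshuffles everything around it. Count the lines for me.

A: The lines drawn between these four atoms number five on each side. No hydrogen changes its carbon, and neither side bears a formal charge.

B: How high is the saddle point between the two?

A: Each number in a solvent rests on single points at the gas-phase geometries, in electronic energy at B3LYP-D3(BJ)/def2-SVP, and is set against the gas phase; the barrier is counted from the minimum at the reactant end of the path; up to 0.5 kcal/mol counts as about the same.

B: And the price of opening O4-C7?

A: The calculation gives this ring opening a barrier of 23.0 kcal/mol in the gas phase.

B: The saddle point links the closed structure and the open chain.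

A: Acetonitrile lowers the barrier by 1.6 kcal/mol in the conductor-like model and lowers it by 1.2 kcal/mol in SMD.

B: C2 carries the fluorophenyl group at both ends of the path.

A: Toluene lowers the barrier by 0.8 kcal/mol in the conductor-like model and lowers it by 0.5 kcal/mol in SMD: the second counts as about the same as in the gas phase.

B: C7 carries the methyl group at both ends as well.

A: In the conductor-like model the barrier comes out 0.8 kcal/mol lower in acetonitrile than in toluene.

B: By charge is meant the IAO charge.

A: The labelled atoms are O4, C2, C6 and C7, all members of the ring as drawn, and at them O4-C7 breaks, O4-C2 rises to a double bond, C2-C6 drops to a single bond and C6-C7 rises to a double bond.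

B: Signs aside, the labelled atoms bear 0.15 e more charge at the transition state than at the reactant end of the path.

A: In every 100 steps computed alike whose labelled atoms bear over 0.10 e more charge, signs aside, at the transition state, acetonitrile in the conductor-like model lowers the barrier in 64, raises it in 16 and leaves it about the same in 20: this step belongs to the 64 with the lower barrier; in SMD acetonitrile lowers this step's barrier.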